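Notes to self on the allyl aryl ether `[CH2:11]=[CH:3][CH2:8][O:7][c:10]1[cH:1][cH:9][cH:5]c(F)c1` and what "the barrier" of its rearrangement means.

Bond bookkeeping to begin with. C1-C11 forms, joining the ring carbon next to the ether carbon to the terminal methylene of the allyl group. O7-C8 breaks, so the allyl group leaves the oxygen. Around these two, C10-O7 rises to a double bond and becomes the carbonyl of the product, and C8-C3 rises to a double bond, while C3-C11 drops to a single bond. The allyl group therefore arrives turned end for end: the carbon that was bonded to oxygen is the new vinyl terminus. With labels the whole thing is `Fc1c[c:10]([O:7][CH2:8][CH:3]=[CH2:11])[cH:1][cH:9][cH:5]1>>FC1=C[C:10](=[O:7])[C@@H:1]([CH2:11][CH:3]=[CH2:8])[CH:9]=[CH:5]1`, and the product is the cyclohexadienone `[CH2:8]=[CH:3][CH2:11][C@H:1]1[CH:9]=[CH:5]C(F)=C[C:10]1=[O:7]`, in which C1 is now a tetrahedral carbon carrying the allyl chain.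

Counting the reacting atoms C1, C10, O7, C8, C3 and C11 gives a ring of six atoms at the transition state, and the calculation finds it as a chair.

The questions I want answered for later: how high is this saddle point, from where is that height counted, and how does the number move when the level or the medium is changed while the geometry stays put?

Convention before any number: barriers are counted from the reactant at its lowest located minimum; unless something else is named they are given in electronic energy, in the gas phase, at ωB97M-V/def2-TZVP//B3LYP-D3(BJ)/def2-SVP.

In that convention the calculation gives a barrier of 39.6 kcal/mol in electronic energy above the reactant at its lowest located minimum at ωB97M-V/def2-TZVP//B3LYP-D3(BJ)/def2-SVP in the gas phase.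

Next, the starting point of the count. There is one molecule here, yet the path has its own end point on the reactant side. For that starting point the calculation gives a barrier of 39.6 kcal/mol in electronic energy above the minimum at the reactant end of the path at ωB97M-V/def2-TZVP//B3LYP-D3(BJ)/def2-SVP in the gas phase.

Now the level of theory. According to the calculation, on this one geometry the barrier in electronic energy above the reactant at its lowest located minimum in the gas phase comes to 33.9 kcal/mol at B3LYP-D3(BJ)/def2-SVP, 42.2 kcal/mol at ωB97M-V/def2-SVP, 41.7 kcal/mol at ωB97X-D/def2-SVP and 39.6 kcal/mol at ωB97M-V/def2-TZVP.

Taken against the geometry's own level, the calculation says that going from B3LYP-D3(BJ)/def2-SVP to ωB97M-V/def2-SVP//B3LYP-D3(BJ)/def2-SVP, in electronic energy in the gas phase, raises the barrier by 8.3 kcal/mol. For the other functional it says that going from B3LYP-D3(BJ)/def2-SVP to ωB97X-D/def2-SVP//B3LYP-D3(BJ)/def2-SVP, in electronic energy in the gas phase, raises the barrier by 7.8 kcal/mol.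

The medium comes at the end. In the calculation, going from the gas phase to a conductor-like polarizable continuum model of toluene at B3LYP-D3(BJ)/def2-SVP, in electronic energy, moves the barrier by 1.0 kcal/mol, which counts as about the same. For the other continuum the calculation finds that going from the gas phase to a conductor-like polarizable continuum model of acetonitrile at B3LYP-D3(BJ)/def2-SVP, in electronic energy, lowers the barrier by 1.9 kcal/mol.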